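`Br[C:9]([CH:6]=[CH2:1])=[CH2:7].C[C:3](C=O)=[CH2:5]`

I start at C9, the one place that changes. Four groups are tried on it: bromo, fluoro, trifluoromethyl and methoxy. The four dienes are `C=CC(=C)Br`, `C=CC(=C)F`, `C=CC(=C)C(F)(F)F` and `C=CC(=C)OC`. Each meets the same partner, `C=C(C)C=O`.

I write out the bromo member in full: `Br[C:9]([CH:6]=[CH2:1])=[CH2:7].C[C:3](C=O)=[CH2:5]>>C[C@:3]1(C=O)[CH2:7][C:9](Br)=[CH:6][CH2:1][CH2:5]1`.

Now I read the atoms. The diene runs C7, C9, C6, C1. The partner has its double bond between C5 and C3. C3 also carries a methyl group and a formyl group. Two bonds form: C1-C5 and C7-C3. That closes a ring, and I walk round it: C1, C5, C3, C7, C9, C6. Six atoms, in every member.

The drawn bonds shift as well. C6-C9 rises to a double bond. C1-C6 drops to a single bond. C9-C7 drops to a single bond. C5-C3 drops to a single bond. The formyl and methyl groups stay untouched, and C3 ends with four carbon neighbours. The other three products are `C[C@@:3]1(C=O)[CH2:5][CH2:1][CH:6]=[C:9](F)[CH2:7]1`, `C[C@:3]1(C=O)[CH2:5][CH2:1][CH:6]=[C:9](C(F)(F)F)[CH2:7]1` and `CO[C:9]1=[CH:6][CH2:1][CH2:5][C@:3](C)(C=O)[CH2:7]1`. I check each one. The group stays on C9, now a carbon of the new ring double bond.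

Where does the variation sit? No bond to the group forms or breaks. C9 is an inner carbon of the diene. It is bonded directly to C7. To reach C1 from C9, I pass through C6, so C1 lies two bonds away. The group therefore stands beside one reacting end and two bonds from the other.

The two new bonds also differ as drawn. C1-C5 joins two methylene ends. C7-C3 joins a methylene end to the carbon that bears methyl and formyl. I keep that in mind.

Next I sort the members by the atom attached to C9. Bromo and fluoro each put a halogen atom there. Methoxy puts an oxygen there. Trifluoromethyl puts a carbon there, with three fluorines on that carbon. So I have one pair and two singles. The ring size gives me no way to divide them, since it is the same throughout.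

How high is each barrier? Energies come in now, and I fix the convention: unless something else is named, barriers are counted from the separated molecules and given in electronic energy, in the gas phase, at ωB97M-V/def2-TZVP//B3LYP-D3(BJ)/def2-SVP. Over the four reactions, in rising order of the barrier in electronic energy above the separated molecules at ωB97M-V/def2-TZVP//B3LYP-D3(BJ)/def2-SVP in the gas phase: the trifluoromethyl member, 18.1 kcal/mol; the bromo member, 19.7 kcal/mol; the fluoro member, 20.8 kcal/mol, and the methoxy member, 21.6 kcal/mol, about the same. Across the series the calculation leaves a range of 3.5 kcal/mol between the lowest and the highest value of the barrier in electronic energy above the separated molecules at ωB97M-V/def2-TZVP//B3LYP-D3(BJ)/def2-SVP in the gas phase in the series.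

That is the order. Now I want to know what else changes from member to member, and I take one quantity at a time. I begin with the whole reaction, from the separate molecules to the closed ring. For this ring closure, in rising order of the reaction energy in electronic energy between the separate, relaxed molecules of the two sides at ωB97M-V/def2-TZVP//B3LYP-D3(BJ)/def2-SVP in the gas phase: the trifluoromethyl member, -47.0 kcal/mol; the bromo member, -44.8 kcal/mol; the methoxy member, -43.4 kcal/mol, and the fluoro member, -43.3 kcal/mol, about the same.

Does the reaction energy go along with the barrier here?

Among the four members, in every pair that differs in both, the lower barrier in electronic energy above the separated molecules at ωB97M-V/def2-TZVP//B3LYP-D3(BJ)/def2-SVP in the gas phase goes with the lower reaction energy between the separate, relaxed molecules of the two sides.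

Now the transition states. I go to the bond that starts beside the group. C7 is bonded to C9, and C7-C3 is the new bond at that end. How long is it at each saddle point? I begin with the two halogens: the optimised structures have a C7-C3 distance of 2.59 Å at the transition state of the bromo member and a C7-C3 distance of 2.63 Å at the transition state of the fluoro member. The carbon and oxygen attachments come next, with a C7-C3 distance of 2.53 Å at the transition state of the trifluoromethyl member and a C7-C3 distance of 2.61 Å at the transition state of the methoxy member.

And the C7-C3 distance at the transition state, does it go along with the barrier?

Among the four members, in every pair that differs in both, the lower barrier in electronic energy above the separated molecules at ωB97M-V/def2-TZVP//B3LYP-D3(BJ)/def2-SVP in the gas phase goes with the shorter C7-C3 distance at the transition state; in one further pair the barrier differs though that distance does not.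

A new term comes in now. By bond order is meant the Wiberg bond order in the IAO basis, at B3LYP-D3(BJ)/def2-SVP. Where on the path do these saddle points stand? The transition state is early in all four members.

Which of the two new bonds has come further in each member? I go through them one by one. I take bromo: C1-C5 has made 46% of its change in bond order at the transition state of the bromo member, and C7-C3 has made 23% of its change in bond order. On the same question, C1-C5 is further along than C7-C3 at the transition state of the bromo member.

Fluoro is my next stop. At the transition state of the fluoro member, C1-C5 is further along than C7-C3. In numbers, C1-C5 has made 48% of its change in bond order at the transition state of the fluoro member, and C7-C3 has made 21% of its change in bond order.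

I move to the group attached through carbon. C1-C5 has made 44% of its change in bond order at the transition state of the trifluoromethyl member, and C7-C3 has made 24% of its change in bond order. Put the other way round, at the transition state of the trifluoromethyl member, C7-C3 is less advanced than C1-C5.

Then the group attached through oxygen. At the transition state of the methoxy member, C1-C5 is further along than C7-C3. The figures are plain: C1-C5 has made 50% of its change in bond order at the transition state of the methoxy member, and C7-C3 has made 22% of its change in bond order.

One thing is left to ask. How evenly do the two new bonds share the change in each member? For the halogens, the calculation has a synchronicity of 0.66 at the transition state of the bromo member and a synchronicity of 0.62 at the transition state of the fluoro member. For the remaining two groups, I read a synchronicity of 0.70 at the transition state of the trifluoromethyl member and a synchronicity of 0.60 at the transition state of the methoxy member.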